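`[CH2:6]=[CH:3][CH:8]=[O:4].CCO[CH:7]=[CH2:9]>>CCO[C@H:7]1[O:4][CH:8]=[CH:3][CH2:6][CH2:9]1`

Which atom of the aldehyde group is most negative at the transition state of the three places along the path?

An unsaturated aldehyde, `[CH2:6]=[CH:3][CH:8]=[O:4]`, meets ethyl vinyl ether, `CCO[CH:7]=[CH2:9]`. The product `CCO[C@H:7]1[O:4][CH:8]=[CH:3][CH2:6][CH2:9]1` is a six-membered ring with one oxygen atom in it and the ethoxy group on the carbon next to that oxygen. Two bonds form, C6-C9 and O4-C7.

For the aldehyde and the vinyl ether, at the reactant end of the path the two partners lie side by side in one complex.

The IAO charges on the labelled atoms, at B3LYP-D3(BJ)/def2-SVP, in e, each at the reactant end of the path, at the transition state and at the product end: C6 -0.21, -0.19, -0.24; C3 -0.19, -0.26, -0.24; C8 0.25, 0.17, 0.05; O4 -0.41, -0.51, -0.36; C9 -0.37, -0.31, -0.25; C7 0.08, 0.15, 0.29.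

O4 is the carbonyl oxygen of the aldehyde, bonded to C8 alone in the drawn reactant and placed between C8 and C7 in the ring of the product. In the calculation, O4 is more negative at the transition state than at either end of the path: by 0.10 e than at the reactant end, by 0.15 e than at the product end.

Bond by bond, the Wiberg order (IAO basis, at B3LYP-D3(BJ)/def2-SVP) at the reactant end of the path, the transition state, the product end: C6-C9 0.02, 0.53, 1.01; O4-C7 0.01, 0.15, 0.89; C3-C8 1.06, 1.35, 1.82; C6-C3 1.87, 1.37, 1.03; C8-O4 1.84, 1.55, 1.06; C9-C7 1.86, 1.39, 0.99.

C6-C9 joins the methylene end of the aldehyde's vinyl group to the methylene end of the vinyl ether, and O4-C7 joins the carbonyl oxygen to the carbon that bears the ethoxy group. The endo transition state holds the reacting atoms in a ring of six, and among the bonds that form or break the one furthest along at the transition state is C6-C9, which forms, at 52% of its change in bond order; the one least far along is O4-C7, which forms, at 16%.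

A synchronicity of 1 would mean that the bonds that form or break (C6-C9 and O4-C7) have all gone through the same share of their change in bond order at the transition state; it is 0.47, and the bonds that only change their order are not counted in it.

The Wiberg orders of an atom's own changing bonds, summed at the reactant end of the path, then at the transition state, then at the product end: O4 (O4-C7 and C8-O4): 1.85, 1.70, 1.95, with its lowest value at the transition state.

Where a labelled atom with two or more changing bonds is more negative at the transition state than at either end of the path, the sum of these bonds' orders is lowest at the transition state, by 0.10 or more against both ends, in 95 of every 100 such atoms in the steps computed for this set as this one was, neither lowest nor highest by that much in 5, and highest in 0; O4 belongs to the 95 with the lowest sum at the transition state.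

For the closure of C6-C9 and O4-C7 in the same step the calculation gives a barrier of 17.9 kcal/mol in electronic energy above the separated molecules at ωB97M-V/def2-TZVP//B3LYP-D3(BJ)/def2-SVP in the gas phase.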